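`CO[CH:9]=[C:8]=O.FC(F)(F)c1cccc([CH:5]=[O:6])c1`

Start with the groups on the atoms that react. C9 carries a methoxy group and one hydrogen, and it is double-bonded to C8. C8 has no substituent of its own: it stands between C9 and its oxygen, with a double bond to each. That molecule is methoxyketene, `CO[CH:9]=[C:8]=O`. The partner is a benzaldehyde, `FC(F)(F)c1cccc([CH:5]=[O:6])c1`. Its aldehyde carbon C5 carries one hydrogen and the benzene ring, and it is double-bonded to O6. The same ring carries a trifluoromethyl group in the meta position: one ring carbon lies between the carbon that holds C5 and the carbon that holds the trifluoromethyl group. The remaining ring positions carry hydrogen.

Now to what happens at these atoms. Two bonds form, and they join the two molecules at both ends: C9-C5 forms, and C8-O6 forms. In the same step C9-C8 drops to a single bond, and C5-O6 drops to a single bond.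

The product is `CO[C@H:9]1[C:8](=O)[O:6][C@@H:5]1c1cccc(C(F)(F)F)c1`. It holds one four-membered ring, and that ring is a cyclic ester. Going round it, the atoms are C9, C8, O6 and C5. C8 keeps its own oxygen as the carbonyl group, and O6 becomes the ring oxygen of the ester. The methoxy group stays on C9, beside the carbonyl carbon, and C9 keeps its hydrogen. The benzene ring stays on C5, beside the ring oxygen, and C5 keeps its hydrogen too. The trifluoromethyl group stays in its meta position on the benzene ring, outside the new ring. C9 and C5 are neighbours in the product, and both are drawn as stereocentres.

As drawn, this reaction is a [2+2] cycloaddition of a ketene with a carbonyl compound to a beta-lactone; a card of that class is counted over 40 such reactions that we have computed ourselves, each with a path that joins its two ends; all of them pair a monosubstituted ketene with an aromatic aldehyde; this reaction, of which the same holds, is not among them. At ωB97M-V/def2-TZVP//B3LYP-D3(BJ)/def2-SVP in the gas phase, all energies are electronic; a barrier counts from the separated molecules. From 12.4 kcal/mol to 24.0 kcal/mol run the middle eight tenths of the card's barriers; their median, 19.0 kcal/mol, is what the card estimates for this reaction. With each member left out in turn, the median of the others misses its barrier by 3.7 kcal/mol on the mean and comes within two kcal/mol for 30% of them. For this reaction the calculation gives a barrier of 12.3 kcal/mol. That lies at the lower edge of the span of the card's middle eight tenths. The estimate is 6.7 kcal/mol too high; this miss is larger than the card's mean error, 3.7 kcal/mol. At the saddle point, C9-C5: between 2.45 Å and 2.60 Å in eight of ten of the card's reactions, 2.54 Å in their median, which is the estimate, 2.59 Å in the calculation, 0.05 Å apart; C8-O6: between 1.62 Å and 1.78 Å in eight of ten of the card's reactions, 1.70 Å in their median, which is the estimate, 1.84 Å in the calculation, 0.14 Å apart. Which of the two forming bonds is the longer, the estimate has right: C9-C5. Judged by how far the bond changes have come, the transition state is early.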